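What has to happen to the bonds when `N#C[C:7]#[N+:3][O-:5].O=C/[CH:4]=[CH:2]/c1ccco1>>N#C[C:7]1=[N:3][O:5][C@H:2](c2ccco2)[C@H:4]1C=O` is read from left to right?

Two new bonds have to be made: C7-C4 and O5-C2. The step drawn here, read from left to right, is a 1,3-dipolar cycloaddition of a nitrile oxide to an alkene.

Start with the left side, which holds two molecules. The nitrile oxide is a short chain: a cyano group on C7, a triple bond C7-N3, and O5 on N3, with a formal plus charge on N3 and a formal minus charge on O5. The alkene has its double bond between C4 and C2, drawn trans. C4 carries a formyl group and one hydrogen; C2 carries one hydrogen and a furan ring, joined through the ring carbon next to the ring oxygen.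

The right side holds every atom of the left side in one molecule, with a five-membered ring of C7, N3, O5, C2 and C4. No bond is gone outright. C4-C2 drops to a single bond, and C7-N3 is drawn double in the ring. C7 has two neighbours on the left, N3 and the cyano carbon; in the ring it also has C4. O5 now has N3 and C2 as neighbours, and the formal charges are gone. C2 and C4 are drawn as adjacent stereocentres.

Each reaction energy is taken between the separate, relaxed molecules of the two sides; one set of geometries, optimised at B3LYP-D3(BJ)/def2-SVP, serves both levels; all energies are electronic energies in the gas phase. From B3LYP-D3(BJ)/def2-SVP to ωB97M-V/def2-TZVP this step's reaction energy goes from -30.5 kcal/mol to -43.1 kcal/mol; that is a shift of -12.6 kcal/mol. Over 1,539 counted steps of this class, the median shift is -7.2 kcal/mol, with eight of ten between -9.6 kcal/mol and -5.8 kcal/mol; this step is among those counted and lies under that span. With a further step of this class in hand, the class's rule gives that step's reaction energy at ωB97M-V/def2-TZVP as the one at B3LYP-D3(BJ)/def2-SVP less 7.2 kcal/mol, allowing 2.4 kcal/mol (how far that span reaches from its median); what the margin covers is the shift's spread among the counted steps, not the error of either level. On this step: -30.5 kcal/mol less 7.2 kcal/mol gives -37.7 kcal/mol; the calculation at ωB97M-V/def2-TZVP has -43.1 kcal/mol, 5.4 kcal/mol away, outside the margin.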